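The forecaster could see the structures and the bonds that change, and it could see no number of the calculation. The reaction as drawn is `C[C:9](=[CH2:7])[C:5](F)=[CH2:6].c1coc(C[CH:4]=[O:1])n1>>C[C:9]1=[C:5](F)[CH2:6][C@@H:4](Cc2ncco2)[O:1][CH2:7]1`. The step drawn here, read from left to right, is a hetero-Diels-Alder reaction of a diene with a heterodienophile. Partner A is `[CH2:7]=[C:9](C)[C:5](=[CH2:6])F`, which bears C5, C6, C7 and C9, and partner B is `[O:1]=[CH:4]Cc1ncco1`, which bears O1 and C4.

The drawing alone tells a good deal. Two bonds form, C6-C4 and C7-O1, and the product holds a six-membered ring of C4, C6, C5, C9, C7 and O1. In that ring C5 carries the fluorine, C9 the methyl group and C4 the side chain of partner B. C5-C9 rises to a double bond, C6-C5 drops to a single bond, C9-C7 drops to a single bond and C4-O1 drops to a single bond. The transition state in question is the exo one. The drawing leaves three things open: how high the climb is, how long the two forming bonds are at the transition state, and how far that transition state has come.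

The forecaster reasoned that a carbonyl partner would be poorly matched to this diene. The forecaster argued that neither the methyl group nor the fluorine would be a strong donor. The forecaster also assumed that the aldehyde would lack any activation. The forecaster expected a barrier above that of an activated cycloaddition. The forecaster reasoned that C6 would be the more nucleophilic terminus and that C4 would be the electrophilic carbon. C6-C4 should then be the shorter forming bond at the transition state. The forecaster expected C7-O1 to be the longer one. The forecaster reasoned that C6-C4 would be fairly advanced and that C7-O1 would still be long. The forecaster concluded that the transition state should be central.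

What, then, does the saddle point look like? The optimised structure has a single imaginary frequency of 550i cm-1. A stretched bond can only be judged against its finished length, and for the carbon-carbon bond the path ends with a C6-C4 distance of 1.53 Å at the product end of the path. How long is that bond at the saddle point? The structure shows a C6-C4 distance of 2.00 Å at the transition state, and the forecast of 2.05 Å for C6-C4 was 0.05 Å too long, which counts as a hit.

The carbon-oxygen bond needs the same two questions. Its finished form has a C7-O1 distance of 1.41 Å at the product end of the path. The saddle point carries a C7-O1 distance of 2.09 Å at the transition state, and the forecast of 2.45 Å for C7-O1 was 0.36 Å too long.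

A length leaves open how much bond is actually there, and that needs a measure of its own. Here, by bond order is meant the Wiberg bond order in the IAO basis, by charge the IAO charge, at B3LYP-D3(BJ)/def2-SVP. The forming bonds show C6-C4 with a bond order of 0.50 at the transition state and C7-O1 with a bond order of 0.32. How far has each come? C6-C4 has covered 51% of the way to its product bond order, and C7-O1 has covered 33% of the way to its product bond order. Over both, the two forming bonds have made 42% of their change in bond order on average.

Now the look of the transition state. The blind forecast that the transition state would be central holds: the transition state is central. C6-C4 is further along than C7-O1 at the transition state. Does the motion across the saddle point tell the same way? Of the stretching of the two forming bonds in the imaginary mode, C6-C4 makes up 72%, and of the stretching of the two forming bonds in the imaginary mode, C7-O1 makes up 28%. The path runs in one stage.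

What of the bonds that are being rearranged? The three carbon-carbon bonds of partner A carry C5-C9 with a bond order of 1.33 at the transition state, C6-C5 with a bond order of 1.36 and C9-C7 with a bond order of 1.48. The carbonyl bond of partner B stands at C4-O1 with a bond order of 1.44.

Which way does charge travel between the two molecules? Partner A has given up 0.23 e of charge at the transition state, and partner B has taken up 0.23 e of charge at the transition state. At the diene end that closes onto oxygen, the path starts from a charge of -0.28 e on C7 at the reactant end of the path and arrives at a charge of -0.13 e on C7 at the transition state. The frontier orbitals of the separate molecules come next. Partner A has the HOMO of partner A at -6.6 eV at B3LYP-D3(BJ)/def2-SVP and the LUMO of partner A at -0.9 eV at B3LYP-D3(BJ)/def2-SVP, while partner B has the HOMO of partner B at -6.8 eV at B3LYP-D3(BJ)/def2-SVP and the LUMO of partner B at -1.0 eV at B3LYP-D3(BJ)/def2-SVP. Across the two molecules, the gap from the HOMO of partner B to the LUMO of partner A at B3LYP-D3(BJ)/def2-SVP, 5.9 eV, is larger than the gap from the HOMO of partner A to the LUMO of partner B at B3LYP-D3(BJ)/def2-SVP, 5.6 eV.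

Energies remain to be asked about. In what follows, unless something else is named, an energy here is an electronic energy at ωB97M-V/def2-TZVP on geometries from B3LYP-D3(BJ)/def2-SVP in the gas phase and a barrier is counted from the separated molecules. What does it cost to bend each molecule into its saddle-point shape? Partner A needs 25.6 kcal/mol of electronic energy to distort partner A into its transition-state shape at B3LYP-D3(BJ)/def2-SVP in the gas phase. Partner B needs 17.5 kcal/mol of electronic energy to distort partner B into its transition-state shape at B3LYP-D3(BJ)/def2-SVP in the gas phase. Once the two bent molecules meet, the calculation has an electronic interaction energy of -27.4 kcal/mol between the two distorted partners at the transition state at B3LYP-D3(BJ)/def2-SVP in the gas phase.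

And the step as a whole? From one side of the arrow to the other stands a -29.6 kcal/mol reaction energy at ωB97M-V/def2-TZVP//B3LYP-D3(BJ)/def2-SVP in the gas phase, in electronic energy, between the separate, relaxed molecules of the two sides.

Last comes the question of how high the climb is. Level after level on the same structures (the saddle point and the minima on both sides, from B3LYP-D3(BJ)/def2-SVP), the barrier in electronic energy above the separated molecules in the gas phase reads 15.6 kcal/mol at B3LYP-D3(BJ)/def2-SVP, 21.8 kcal/mol at M06-2X/6-311+G(d,p), 18.9 kcal/mol at M06-2X/6-31G(d), 18.7 kcal/mol at ωB97X-D/def2-SVP and 22.3 kcal/mol at ωB97M-V/def2-TZVP. The blind forecast of 24.0 kcal/mol for the barrier in electronic energy above the separated molecules at ωB97M-V/def2-TZVP//B3LYP-D3(BJ)/def2-SVP in the gas phase was 1.7 kcal/mol too high, which counts as a hit.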